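Which groups sit on the reacting atoms? The step as drawn is `Fc1ccc([N:10]=[C:1]=[N:6]c2ccc(F)cc2)cc1.[O:9]=[CH:8][OH:3]>>Fc1ccc([NH:10]/[C:1](=[N:6]/c2ccc(F)cc2)[O:9][CH:8]=[O:3])cc1`. In the first reactant, C1 is a carbon with double bonds to N10 and to N6 and no further substituent. N10 and N6 each carry a phenyl ring with a fluorine para to the nitrogen. In the acid, C8 bears one hydrogen, a double bond to O9 and a single bond to O3, and O3 carries H3.

The step drawn here, read from left to right, is an addition of a carboxylic acid to a carbodiimide over a ring of six, giving the O-acylisourea.

Which bonds are made and which are lost? Two bonds form, C1-O9 and N10-H3, and one breaks, O3-H3. H3 leaves the hydroxyl oxygen O3 and ends on N10, one of the two nitrogens of the first reactant.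

What happens to the remaining bonds of the drawing? N10-C1 drops to a single bond. In the acid part, O9-C8 drops to a single bond and C8-O3 rises to a double bond. The oxygen that bonds to C1 is the carbonyl oxygen O9 of the acid, and the oxygen that gives up H3 becomes the new carbonyl oxygen.

What stands at the reacting atoms in the product? C1 is bonded to three atoms: N10, N6 and O9. N10 bears the former H3, C1 and its fluorinated ring. O9 links C1 to C8, and C8 carries its hydrogen and O3 as a formyl group.

Barriers are told in electronic energy, at B3LYP-D3(BJ)/def2-SVP; nothing was optimised in a solvent model: the gas-phase geometries are kept, and the energy in such a model is computed on them as they are; the zero of every barrier is the separated molecules. In a conductor-like polarizable continuum model of acetonitrile this step's barrier is 6.0 kcal/mol; in the SMD (solvation model based on density) continuum model of acetonitrile it is 6.6 kcal/mol: a change of +0.6 kcal/mol. Across the 69 steps counted in this class, the same change of model shifts the barrier by +0.8 kcal/mol in the median, and by +0.5 kcal/mol to +1.2 kcal/mol in eight of ten; this step, itself not counted, lies within that span. Should a further step of the class come up, to get the barrier in the SMD model of acetonitrile, add 0.8 kcal/mol to the one in the conductor-like model of acetonitrile; the margin on that is 0.4 kcal/mol, the span's greatest distance from the median; the margin tells how well the one model's barrier can stand in for the other's, nothing on either model's accuracy. This step's barrier by the rule is 6.0 kcal/mol plus 0.8 kcal/mol, which is 6.8 kcal/mol, and the calculation in the SMD model of acetonitrile has 6.6 kcal/mol; the two lie 0.2 kcal/mol apart, inside the margin; the barrier in the conductor-like model of acetonitrile, left as it is, lies 0.6 kcal/mol from the value computed in the SMD model of acetonitrile. For steps of this kind the more reliable ωB97M-V/def2-TZVP puts the gas-phase barrier about 6 kcal/mol higher than B3LYP-D3(BJ)/def2-SVP does.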